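The reactant side holds two molecules: a diazo compound whose diazo carbon is bonded to a dimethylamide carbonyl group, and an enal that carries a methyl group at the far end of its carbon-carbon double bond. The whole change is `CN(C)C(=O)[CH:8]=[N+:7]=[N-:5].C/[CH:3]=[CH:4]/C=O>>CN(C)C(=O)[C@@H:8]1[N:7]=[N:5][C@@H:4](C=O)[C@@H:3]1C`. Two bonds form, C8-C3 and N5-C4, and a five-membered ring closes. In the calculation, where the path begins, the two partners lie side by side in one complex.

The Wiberg bond orders (IAO basis, at B3LYP-D3(BJ)/def2-SVP) of the bonds that change, each at the reactant end of the path, at the transition state and at the product end: C8-C3 0.00, 0.46, 0.96; N5-C4 0.00, 0.24, 0.96; C8-N7 1.38, 1.18, 0.97; C3-C4 1.79, 1.40, 0.98; N7-N5 2.42, 2.37, 1.98.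

C8-C3 joins the diazo carbon to the methyl-bearing alkene carbon, whereas N5-C4 joins the terminal nitrogen to the alkene carbon next to the aldehyde group; at the transition state C8-C3, which forms, has gone through 48% of its change in bond order, the most among the bonds that form or break, and N5-C4, which forms, through 25%, the least. The transition state has a single imaginary frequency of 448i cm-1; of the stretching of the two forming bonds in that mode C8-C3 makes up the largest share, 75%.

Again reactant end, transition state, product end of the path: the labelled atoms' IAO charges, at B3LYP-D3(BJ)/def2-SVP, in e: C8 -0.29, -0.16, -0.09; N7 0.26, 0.17, -0.07; N5 -0.09, -0.03, -0.11; C3 -0.03, -0.07, -0.12; C4 -0.23, -0.25, -0.09.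

C8 is the carbon that sits between the amide carbonyl group and the inner nitrogen N7, and the largest shift toward positive charge among the labelled atoms on the way to the transition state is C8's: 0.13 e. Of the whole shift in charge on the labelled atoms the larger part lies after the transition state. Added up over the changing bonds that end at one atom, the Wiberg orders at the reactant end of the path, at the transition state and at the product end come to: C8 (C8-C3 and C8-N7): 1.38, 1.64, 1.93, at the transition state neither lowest nor highest by as much as 0.10.

For the closure of the ring through C8-C3 and N5-C4 the calculation gives a barrier in electronic energy above the separated molecules at ωB97M-V/def2-TZVP//B3LYP-D3(BJ)/def2-SVP in the gas phase that comes to 14.2 kcal/mol.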